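The forecaster could see the two structures, the bonds that change, the level and the medium. It could see no number of the calculation. I start where it started, with the drawing, and I write the step down: `C1CC1[N+:3](=[CH2:7])[O-:1].C[C:5]#[C:6]c1ccc(Br)cc1>>C[C:5]1=[C:6](c2ccc(Br)cc2)[CH2:7][N:3](C2CC2)[O:1]1`.

The step drawn here, read from left to right, is a 1,3-dipolar cycloaddition of a nitrone to an alkyne.

Partner A is `[CH2:7]=[N+:3]([O-:1])C1CC1`, which bears O1, N3 and C7, and partner B is `C[C:5]#[C:6]c1ccc(Br)cc1`, which bears C5 and C6.

I read the labels one at a time. N3 stands between O1 and C7 and carries a cyclopropyl ring. C7 is a bare methylene end. C5 and C6 share the triple bond. C5 carries a methyl group, and C6 carries a bromophenyl ring. Two bonds form, C7-C6 and O1-C5. C7-N3 drops to a single bond, and C6-C5 drops to a double bond. The new ring has five atoms: O1, N3, C7, C6 and C5. That settles the drawing, so I go to the reasoning built on it.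

I take the height of the step to begin with. The forecaster reasoned that an alkyne would be a poorer partner than an alkene. It reasoned that the linear triple bond would have to bend. It argued that the methyl and aryl groups would slow the step further.

Next come the two forming bonds. The forecaster mistook C7 for the more nucleophilic end, which in a nitrone is the oxygen. On that premise, it thought the oxygen end the less reactive one. It reasoned that the aryl group on C6 would conjugate with charge or radical character developing at the saddle point. It expected C7-C6 to be noticeably more advanced than O1-C5. It expected the carbon-carbon bond to be the shorter of the two.

The last matter is the look of the saddle point. The forecaster reasoned that a strongly exergonic step should lean toward the reactant side. It argued that bonds already partly formed should count against calling it early. It concluded that the transition state would be central.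

Now I turn to the calculation, and I fix the terms. What follows is free energy (harmonic, 1 M) at ωB97M-V/def2-TZVP on geometries from B3LYP-D3(BJ)/def2-SVP in the gas phase, with each barrier counted from the complex of the two partners, wherever nothing else is named.

What does the path look like? The path has a single stage.

How high is the climb? The calculation gives a barrier of 22.8 kcal/mol at ωB97M-V/def2-TZVP//B3LYP-D3(BJ)/def2-SVP in the gas phase, in free energy (harmonic, 1 M), above the complex of the two partners. The blind forecast of 24.0 kcal/mol for the barrier in free energy (harmonic, 1 M) above the complex of the two partners at ωB97M-V/def2-TZVP//B3LYP-D3(BJ)/def2-SVP in the gas phase lies 1.2 kcal/mol over the calculated value and counts as a hit.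

I look to the far end of the path. There I find a -34.2 kcal/mol reaction energy at ωB97M-V/def2-TZVP//B3LYP-D3(BJ)/def2-SVP in the gas phase, in free energy (harmonic, 1 M), between the minima at the two ends of the path.

Now the frontier orbitals. Which pairing lies closer? The gap from the HOMO of partner B to the LUMO of partner A at B3LYP-D3(BJ)/def2-SVP, 5.5 eV, is larger than the gap from the HOMO of partner A to the LUMO of partner B at B3LYP-D3(BJ)/def2-SVP, 5.0 eV.

I go on to the geometry, one bond at a time. I take the carbon-carbon bond. The optimised structure has C7-C6 at 2.18 Å at the transition state. The forecast of 2.15 Å for C7-C6 is 0.03 Å shorter than the calculated value and counts as a hit. The same bond stands as C7-C6 at 1.52 Å at the product end of the path.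

Now the carbon-oxygen bond. The saddle point has O1-C5 at 2.07 Å at the transition state. The guess that the carbon-carbon bond would be the shorter of the two does not hold. The forecast of 2.35 Å for O1-C5 is 0.28 Å longer than the calculated value. Its final value is O1-C5 at 1.37 Å at the product end of the path.

Lengths alone leave one thing open: how far has each bond come? I need one more convention. By bond order is meant the Wiberg bond order in the IAO basis, by charge the IAO charge, at B3LYP-D3(BJ)/def2-SVP.

At the saddle point I read C7-C6 with a bond order of 0.34 at the transition state and O1-C5 with a bond order of 0.33. The bonds of the old framework show C7-N3 with a bond order of 1.39, C6-C5 with a bond order of 2.35 and N3-O1 with a bond order of 1.21.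

I check two atoms of partner A at both ends of this stretch. For O1 I read O1 with a charge of -0.52 e at the reactant end of the path beside O1 with a charge of -0.44 e at the transition state. For C7 I read C7 with a charge of -0.26 e at the reactant end of the path beside C7 with a charge of -0.17 e at the transition state.

Now the progress of the new bonds. C7-C6 stands at 34% of its change in bond order, and O1-C5 stands at 31% of its change in bond order. The two forming bonds have made 33% of their change in bond order on average. At the transition state, C7-C6 and O1-C5 are about equally far along, with a synchronicity of 0.96 at the transition state.

The blind forecast that the transition state would be central does not hold: the saddle point is early.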